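`C[c:8]1[n:5][n:1](-c2ccoc2)[c:6](=O)[o:9]1`

The bonds to watch are C8-O9 and N1-C6, in this reaction as drawn: `C[c:8]1[n:5][n:1](-c2ccoc2)[c:6](=O)[o:9]1>>C[C:8]#[N+:5][N-:1]c1ccoc1.O=[C:6]=[O:9]`. As drawn, from left to right, this step is a loss of carbon dioxide from a 1,3,4-oxadiazol-2(3H)-one to a nitrile imine. The left side is one molecule, `C[c:8]1[n:5][n:1](-c2ccoc2)[c:6](=O)[o:9]1`: a five-membered ring of C8, N5, N1, C6 and O9, with a carbonyl oxygen on C6. C8 carries a methyl group. N1 carries a furan ring, attached through a ring carbon one atom removed from the furan oxygen. The right side has two molecules. One is `C[C:8]#[N+:5][N-:1]c1ccoc1`, an open chain with a formal positive charge on N5 and a formal negative charge on N1. The other is `O=[C:6]=[O:9]`, carbon dioxide, built from C6, O9 and the carbonyl oxygen. Both of the bonds named at the top break, and both belong to the ring: C8-O9 joins the methyl-bearing carbon to the ring oxygen, and N1-C6 joins the furan-bearing nitrogen to the carbonyl carbon. No pair of atoms that is unbonded on the left is bonded on the right. C8-N5, a ring bond on the left, is the triple bond of the open chain on the right. C6-O9 rises to a double bond, the second carbon-oxygen double bond at C6. The two reaction energies told here are taken between the separate, relaxed molecules of the two sides, as the product side's energy less the reactant side's; the class is one in which one molecule becomes two; energies, geometries and harmonic frequencies alike come from B3LYP-D3(BJ)/def2-SVP, gas phase; 298.15 K, every species an ideal gas at 1 atm. The electronic reaction energy of this step, 45.9 kcal/mol, becomes 29.6 kcal/mol in free energy: the correction amounts to -16.3 kcal/mol. One molecule ends as two, so vibration has turned into free motion: the entropy term alone comes to -13.7 kcal/mol; the rest of the correction, -2.6 kcal/mol, is zero-point energy and thermal enthalpy. Whatever the class, over 8,144 computed steps in which one molecule becomes two, the largest with 24 non-hydrogen atoms, the median correction is -15.1 kcal/mol, four in five from -17.1 kcal/mol to -13.3 kcal/mol; a step of an unknown class can go by this: take 15.1 kcal/mol off its electronic reaction energy, give or take 2.0 kcal/mol. The margin is too narrow for some kinds of splitting, though, which take off about 18 kcal/mol. In this class by itself 111 steps are counted: a median correction of -16.4 kcal/mol, with four in five from -16.9 kcal/mol to -15.7 kcal/mol; the step told here stands inside that range. On a further step of the class the estimate of the reaction energy in free energy is its electronic reaction energy less 16.4 kcal/mol, give or take 0.7 kcal/mol, that range's farthest reach from its median; a margin here is on the correction alone, not on the reaction energy's own accuracy. Worked on this step, the rule by the count of molecules gives 30.8 kcal/mol; computed: 29.6 kcal/mol; 1.2 kcal/mol apart, inside the count's margin of 2.0 kcal/mol. By the class's median, 45.9 kcal/mol less 16.4 kcal/mol, the estimate for this step is 29.5 kcal/mol: a gap of 0.1 kcal/mol to the computed 29.6 kcal/mol, inside the class's margin of 0.7 kcal/mol; on this step the class's rule is the closer of the two.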